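For the step `CC(=O)N(C)c1cc[c:4]([O:7]/[CH:1]=[N:3]/C)nc1>>CC(=O)N(C)c1cc[c:4]([N:3](C)[CH:1]=[O:7])nc1`, how high is the barrier and what does the transition state look like?

The forecaster thought that C4 would pass from O7 to N3 in one concerted substitution at that ring carbon. It reasoned that the move would run through a tight arrangement of N3, C1, O7 and C4.

Look at the drawing with that in mind. In the reactant, O7 links C4 to C1, and C1 is doubly bonded to N3, which carries a methyl group. In the product, N3 is bonded to C4, C1 and that methyl group, and C1 is doubly bonded to O7. So C4-N3 forms and C4-O7 breaks, and in the same step O7-C1 rises to a double bond while C1-N3 drops to a single bond. C4 stands in a pyridine ring, right next to the ring nitrogen, and the carbon across the ring from C4 carries an amide group.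

The forecaster reasoned that the ring nitrogen and the amide group would pull electron density away from C4. Both should help the ring accept negative charge at C4 and let the oxygen leave. The forecaster judged that this would make the barrier lower than for a plain phenyl group migrating. Against that, the nitrogen lone pair would have to swing toward C4 across the tight arrangement, and the pyridine ring would have to be partly disrupted at the top of the climb. The forecaster concluded that these costs would still leave a barrier to climb.

For the geometry, the forecaster expected both changing bonds to be long and fairly similar at the transition state. It reasoned that C4-N3 would be the longer of the two, with nitrogen as the larger atom and the attack still incomplete. The forecaster concluded that the strongly downhill drive and the cost to the ring would put the transition state roughly midway along the path, in a central position.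

The step drawn here, read from left to right, is a Chapman rearrangement.

Now to the calculation, and take the height of the climb to begin with. Unless something else is named, barriers are counted from the reactant at its lowest located minimum and given in electronic energy, in the gas phase, at ωB97M-V/def2-TZVP//B3LYP-D3(BJ)/def2-SVP. Between the two ends of the step the calculation finds a reaction energy of -21.6 kcal/mol between the reactant and the product, each at its lowest located minimum, in electronic energy at ωB97M-V/def2-TZVP//B3LYP-D3(BJ)/def2-SVP in the gas phase. For the climb itself, the computed path shows a barrier of 42.0 kcal/mol above the reactant at its lowest located minimum, in electronic energy at ωB97M-V/def2-TZVP//B3LYP-D3(BJ)/def2-SVP in the gas phase. The blind forecast of 32.0 kcal/mol for the barrier in electronic energy above the reactant at its lowest located minimum at ωB97M-V/def2-TZVP//B3LYP-D3(BJ)/def2-SVP in the gas phase proved 10.0 kcal/mol too low.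

Now turn to the transition state, a structure with a single imaginary frequency of 575i cm-1. The forming bond appears with C4-N3 at 1.42 Å at the product end of the path and C4-N3 at 1.85 Å at the transition state. The forecast of 1.95 Å for C4-N3 proved 0.10 Å too long, which counts as a hit. On the oxygen side the path has C4-O7 at 1.38 Å at the reactant end of the path and C4-O7 at 1.73 Å at the transition state. The forecast of 1.85 Å for C4-O7 proved 0.12 Å too long, which counts as a hit. The imaginary mode divides its motion between these two bonds: C4-N3 makes up 42% of the stretching of the two forming and breaking bonds in the imaginary mode, and C4-O7 makes up 58% of the stretching of the two forming and breaking bonds in the imaginary mode.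

Next come the electrons. The charges are IAO charges and the bond orders are of Wiberg's kind, in the IAO basis, at B3LYP-D3(BJ)/def2-SVP. O7 carries -0.32 e on O7 at the reactant end of the path and -0.39 e on O7 at the transition state. N3 carries -0.31 e on N3 at the reactant end of the path and -0.23 e on N3 at the transition state.

The optimised saddle point has a C4-N3 bond order of 0.48 and a C4-O7 bond order of 0.53. Alongside them stand an O7-C1 bond order of 1.31 and a C1-N3 bond order of 1.60. C4-O7 and C4-N3 are about equally far along at the transition state. On average the two forming and breaking bonds stand at 45% of their change in bond order at the transition state. Concerning where the transition state lies along the path, the blind forecast that the transition state would be central holds: this is a central transition state.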